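Three bonds to track in `Cl[Si:1]Cl.C1CC1[SiH3:8]>>Cl[SiH:1](Cl)[SiH2:8]C1CC1`: Si1-Si8 forms, Si1-H8 forms, Si8-H8 breaks. As drawn, from left to right, this step is an insertion of a silylene into the Si-H bond of a hydrosilane. The silylene in this step bears two chlorine atoms on its silicon.

I read the left side. `Cl[Si:1]Cl` is one silicon, Si1, with two chlorine atoms on it and no hydrogen. `[SiH3:8]C1CC1` has a three-membered carbon ring. The ring carries Si8, and Si8 carries three hydrogens; one of those is H8. Now the right side. In `Cl[SiH:1](Cl)[SiH2:8]C1CC1`, Si1 holds four groups: two chlorine atoms, the former H8 and Si8. Si8 keeps the ring and two hydrogens. The chlorine atoms stay on Si1, and the carbon ring stays closed. So every bond I have to follow sits among Si1, Si8 and H8, and there are three of them. Si1 starts with two neighbours and ends with four. Si8 starts with four neighbours and ends with four: it swaps H8 for Si1. H8 moves from Si8 to Si1. I keep those counts in mind.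

Now I need numbers, and I fix what they mean: what follows is electronic energy at B3LYP-D3(BJ)/def2-SVP in the gas phase, with each barrier counted from the complex of the two partners, wherever nothing else is named. For the three bonds, the bond orders are of Wiberg's kind, in the IAO basis and the charges are IAO charges.

I commit to one direction, from the reactant end to the product end. My eyes go on Si1, Si8 and H8. At 1% of the stretch of the path in which the bonds change, the electronic energy at B3LYP-D3(BJ)/def2-SVP in the gas phase is 8.3 kcal/mol above the complex of the two partners, with Si1-Si8 at 2.96 Å (bond order 0.14), Si1-H8 at 1.96 Å (0.22), Si8-H8 at 1.51 Å (0.73).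

Now the saddle point. Where does the transition state lie? The transition state lies at 63% of the stretch of the path in which the bonds change. How far have the bond changes come by then? Judged by how far the bond changes have come, the transition state is late. How high is the barrier? In the calculation, the climb comes out as a barrier of 24.3 kcal/mol at B3LYP-D3(BJ)/def2-SVP in the gas phase, in electronic energy, above the complex of the two partners. Beside it stands a barrier of 20.1 kcal/mol at ωB97M-V/def2-TZVP//B3LYP-D3(BJ)/def2-SVP in the gas phase, in electronic energy, above the complex of the two partners. The path runs in one stage.

I go on toward the product end. Si8-H8 is the bond that breaks; Si1-Si8 and Si1-H8 are the new bonds. I read all three again. At 75% of the stretch of the path in which the bonds change, the electronic energy at B3LYP-D3(BJ)/def2-SVP in the gas phase is 22.4 kcal/mol above the complex of the two partners, with Si1-Si8 at 2.37 Å (bond order 0.76), Si1-H8 at 1.61 Å (0.72), Si8-H8 at 1.93 Å (0.18). At 75% of that stretch the path is not yet at its end: the energy there lies 48.0 kcal/mol above the minimum at the product end of the path. The calculation puts the step at a -25.6 kcal/mol reaction energy at B3LYP-D3(BJ)/def2-SVP in the gas phase, in electronic energy, between the minima at the two ends of the path.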